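Notes for later. The first reaction, as drawn: `C=[N:11][CH2:10]C.N[CH:4]=[O:8]>>C=[N:11][CH:4](N)[O:8][CH2:10]C`. Four atoms carry labels. N11 is the imine nitrogen of `C=[N:11][CH2:10]C`: it holds a double bond to a terminal methylene carbon and a single bond to C10. C10 is the carbon of the ethyl group that sits on nitrogen; the methyl end of that ethyl group has no label. The partner is formamide, `N[CH:4]=[O:8]`. In it C4 is the carbonyl carbon, which bears the amino group and a hydrogen, and O8 is the carbonyl oxygen.

The second reaction, as drawn: `C[C:5](C)=[NH:12].C[CH:7](N)N>>C[C:5](C)([NH2:12])[C:7](C)(N)N`. Three labels here, on other atoms. C5 is the imine carbon of `C[C:5](C)=[NH:12]`: it bears two methyl groups and a double bond to N12. N12 is the imine nitrogen and carries a hydrogen of its own, which has no label. The partner is `C[CH:7](N)N`. In it C7 is the carbon that bears a methyl group and two amino groups, and H7 is the hydrogen on C7.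

Now the changes, starting with the ethyl imine and formamide. N11-C4 forms, joining the imine nitrogen to the carbonyl carbon. C10-O8 forms, joining the ethyl group to the carbonyl oxygen. C10-N11 breaks, which takes the ethyl group off nitrogen. C4-O8 drops to a single bond. The carbonyl group is gone at the end: C4 is a saturated carbon that bears N11, the amino group, O8 and its hydrogen, and O8 is an ether oxygen carrying the ethyl group. The amino group is a bystander in the drawing, on C4 at both ends. The imine double bond to the methylene carbon stays in place in the product, `C=[N:11][CH:4](N)[O:8][CH2:10]C`. At the saddle point N11, C4, O8 and C10 form a ring of four atoms.

Then the imine with its two methyl groups and the diamino partner. C7-C5 forms, a new carbon-carbon bond between the imine carbon and the carbon with the two amino groups. H7-N12 forms and C7-H7 breaks, which moves H7 from carbon to nitrogen. C5-N12 drops to a single bond. The product, `C[C:5](C)([NH2:12])[C:7](C)(N)N`, is saturated throughout. N12 is now an amino group on C5, carrying the former H7 and its own hydrogen. C5 bears two methyl groups, that amino group and C7; C7 bears its methyl group, its two amino groups and C5. At the saddle point C5, N12, H7 and C7 form a ring of four atoms.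

Side by side, the drawings share a shape of change: in each, two bonds form, one breaks and one drops to a single bond, and an imine nitrogen is among the reacting atoms. What travels is not the same: an ethyl group in the first reaction, a lone hydrogen in the second. The new bonds differ too, carbon-nitrogen and carbon-oxygen in the first reaction, carbon-carbon and nitrogen-hydrogen in the second. The double bond given up is the carbonyl group in the first reaction and the imine in the second, and only the first product still has an imine. In the first reaction hydrogens sit on the methylene carbon, the ethyl group, the amino group and the carbonyl carbon, and each stays on its atom. In the second they sit on the methyl groups, the amino groups, the imine nitrogen and the diamino carbon, and the one on that carbon changes place.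

Laid next to each other, in the second reaction a hydrogen is among the atoms whose bonds form or break, in the first reaction none is; both start from two molecules and end as one; the two are paired because their electronic barriers lie within 5.0 kcal/mol, their heavy atoms within three, they share no molecule and are not of one class.

Each barrier is counted from the separated molecules; all stand at ωB97M-V/def2-TZVP on geometries from B3LYP-D3(BJ)/def2-SVP in the gas phase. Zero-point and thermal terms come from a frequency calculation at B3LYP-D3(BJ)/def2-SVP, at 298.15 K.

The first reaction's barrier in kcal/mol: electronic energy 76.8; with zero-point energy 77.7; enthalpy 76.9; free energy (harmonic, 1 atm) 89.7; free energy (low modes after Grimme, 1 M) 87.9.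

From electronic energy to free energy, the second reaction's barrier in kcal/mol reads 81.4 (electronic energy), 79.3 (zero-point energy added), 78.9 (enthalpy), 91.8 (free energy, harmonic, 1 atm), 90.2 (free energy, low modes after Grimme, 1 M).

At 298.15 K a move of the standard state from 1 atm to 1 M takes 1.9 kcal/mol (RT ln 24.46) off both free-energy barriers: two molecules become one saddle point in each reaction. The low modes' treatment after Grimme moves the first reaction's barrier by about +0.1 and the second's by about +0.4 kcal/mol in the last step, apart from the standard state.

In electronic energy the second reaction's barrier is the higher by 4.6 kcal/mol, in free energy (low modes after Grimme, 1 M) by 2.3 kcal/mol: the gap has shrunk by 2.3 kcal/mol. Step by step, the first reaction's barrier less the second's changes by +3.0 with zero-point energy, by -0.4 on the way to enthalpy, by -0.1 on the way to free energy and by -0.2 kcal/mol in the last step; a plus raises the first reaction's barrier against the second's. The largest of the four parts is that of zero-point energy; in 57 of every 100 pairs of this kind (a hydrogen at the changing bonds in one reaction alone; both from two molecules to one) chosen as this one is, computed alike, in which one step leads at all, the same step leads. Adding zero-point energy moves the second reaction's barrier by -2.1 and the first reaction's by +0.9 kcal/mol: the second reaction's step is the lower.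

In the second reaction as drawn, C7-H7 sits in the partner with the two amino groups, on the carbon that bears both of them and the methyl group.

Counted off the drawings, the first reaction has ten bonds to hydrogen at its start and the second fifteen. The first reaction has ten modes above 2,500 cm-1 in the two separate molecules and ten at the saddle point; the second has fifteen and fourteen; in both the first count equals the number of bonds to hydrogen atoms; the second reaction has one such mode fewer at its saddle point and one bond to hydrogen that breaks, C7-H7; the first reaction has none fewer and none that breaks. The modes above 2,500 cm-1 move the first reaction's barrier by +0.3 and the second's by -4.3 kcal/mol: the second reaction's part is the lower; all other modes together move the first's by +0.6 and the second's by +2.2 kcal/mol.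

As in 67 of 100 pairs of this kind, the reaction with a hydrogen among the atoms whose bonds form or break has the lower zero-point step; this share is counted over all pairs of the kind, and asks only which zero-point step is the lower. The modes above 2,500 cm-1 are the stretches of the bonds to hydrogen; in the second reaction the hydrogen whose bond breaks has no such stretch at the saddle point, and that stretch's zero-point energy comes off the barrier; of the gap of 4.6 kcal/mol that the modes above 2,500 cm-1 put between the two zero-point steps, all other modes together close 1.6 kcal/mol again.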